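`C[O:2][C:1](C)(C)[CH:9](N)[C:4](=O)O`

C1-C4 and C9-O2 have to form, and C9-C4 and C1-O2 have to break, in `C[O:2][C:1](C)(C)[CH:9](N)[C:4](=O)O>>C[O:2][CH:9](N)[C:1](C)(C)[C:4](=O)O`. A carbon-carbon bond forms, a carbon-oxygen bond forms, a carbon-carbon bond breaks and a carbon-oxygen bond breaks: this pattern the step shares with the other members of its class, steps that start from one molecule, all from two public data sets, all recomputed at one level. Of a structure only the changing bonds, and which of them have an atom in common, decide on membership; 10 non-hydrogen atoms is the largest member's size.

Reading the reactant for myself: it's an open-chain amino acid, neutral as drawn, with no formal charge on any atom and no ring anywhere. C9 is the alpha carbon. It bears one hydrogen and the amino group, and its two carbon neighbours are C4 and C1. C4 is the carboxyl carbon, with a carbonyl oxygen and a hydroxyl group on it. C1 carries no hydrogen: its four neighbours are C9, two methyl groups and O2. O2 is the ether oxygen of a methoxy group, bonded to C1 and to that group's methyl carbon.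

Now the changes. C9-C4 breaks, and C9 no longer bears the carboxyl group. C1-O2 breaks, and C1 no longer bears the methoxy group. Note the connectivity of the four changing bonds: each shares an atom with two of the others, and at the saddle point the reacting atoms C1, C4, C9 and O2 form a ring of four atoms.

In the product the new bonds are C1-C4 and C9-O2. C1 now bears the carboxyl group next to its two methyl groups, and C9 now bears the methoxy group next to its hydrogen and the amino group, so C9 is a carbon with both nitrogen and oxygen on it.

The two barriers told here count from the minimum at the reactant end of the path; in this class one molecule passes through the saddle point; all at B3LYP-D3(BJ)/def2-SVP, geometries and harmonic frequencies too, as an ideal gas at 298.15 K and 1 atm. A free energy of activation holds more than the electronic barrier: the changes in zero-point energy and thermal enthalpy, and the entropy change times minus the temperature. In free energy the barrier of this step reads 76.9 kcal/mol, in electronic energy 83.2 kcal/mol: they differ by the correction, -6.3 kcal/mol. Over 92 counted steps of the class: a median correction of -4.9 kcal/mol, -6.5 kcal/mol to -2.4 kcal/mol for four in five; this step's correction lies inside that range. An estimate for a further step of the class: its electronic barrier with 4.9 kcal/mol taken off, give or take 2.5 kcal/mol; at least four counted steps in five bear that out. Checked on this step itself: 78.3 kcal/mol from the rule, 76.9 kcal/mol from the calculation, a distance of 1.4 kcal/mol, inside the margin. On the same geometries the more reliable ωB97M-V/def2-TZVP gives this step an electronic barrier of 91.3 kcal/mol.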